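Let us put the step on the board and read it: `C[S:2]C.CC[CH:4](CC)[F:6]>>CC[CH:4](CC)[S+:2](C)C.[F-:6]`. S2 carries two methyl groups and has no other neighbour. C4 carries a hydrogen, two ethyl groups and F6. On the right, S2 has three carbon neighbours and a formal positive charge, and F6 stands alone as an anion with a formal negative charge. S2-C4 forms and C4-F6 breaks. As drawn, from left to right, this step is a bimolecular alkylation of a sulfide by an alkyl halide to a sulfonium salt.

Now somebody at the back asks how high the barrier is, and we have to ask in return: which barrier? Which kind of energy do we quote, and how far does the number move from one kind to the next? And where does it land on the same geometries at another level?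

We start with the convention: the level is ωB97M-V/def2-TZVP//B3LYP-D3(BJ)/ma-def2-SVP (with p functions on hydrogen) in a conductor-like polarizable continuum model of acetonitrile and the energies are given in electronic energy, unless something else is named; a barrier is counted from the separated molecules; the geometries were optimised in that medium too. For the bare electronic energy, the calculation arrives at a barrier in electronic energy above the separated molecules at ωB97M-V/def2-TZVP//B3LYP-D3(BJ)/ma-def2-SVP (with p functions on hydrogen) in a conductor-like polarizable continuum model of acetonitrile that comes to 37.7 kcal/mol. With zero-point energy included, we write a barrier in electronic energy with zero-point energy above the separated molecules at ωB97M-V/def2-TZVP//B3LYP-D3(BJ)/ma-def2-SVP (with p functions on hydrogen) in a conductor-like polarizable continuum model of acetonitrile that comes to 37.1 kcal/mol. For the enthalpy, we write a barrier in enthalpy above the separated molecules at ωB97M-V/def2-TZVP//B3LYP-D3(BJ)/ma-def2-SVP (with p functions on hydrogen) in a conductor-like polarizable continuum model of acetonitrile that comes to 37.4 kcal/mol.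

The free energy of activation is the difference in Gibbs energy between the transition state and the reactants, the quantity that enters the rate constant. Here the calculation reports a barrier in free energy (harmonic, 1 atm) above the separated molecules at ωB97M-V/def2-TZVP//B3LYP-D3(BJ)/ma-def2-SVP (with p functions on hydrogen) in a conductor-like polarizable continuum model of acetonitrile that comes to 47.9 kcal/mol. Treating the low modes differently, we have a barrier in free energy (low modes after Grimme, 1 atm) above the separated molecules at ωB97M-V/def2-TZVP//B3LYP-D3(BJ)/ma-def2-SVP (with p functions on hydrogen) in a conductor-like polarizable continuum model of acetonitrile that comes to 48.5 kcal/mol. Changing the standard state, we find a barrier in free energy (harmonic, 1 M) above the separated molecules at ωB97M-V/def2-TZVP//B3LYP-D3(BJ)/ma-def2-SVP (with p functions on hydrogen) in a conductor-like polarizable continuum model of acetonitrile that comes to 46.0 kcal/mol. Both changes at once leave us with a barrier in free energy (low modes after Grimme, 1 M) above the separated molecules at ωB97M-V/def2-TZVP//B3LYP-D3(BJ)/ma-def2-SVP (with p functions on hydrogen) in a conductor-like polarizable continuum model of acetonitrile that comes to 46.6 kcal/mol.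

Now we keep the structures on the board and change the level. On the geometries optimised at B3LYP-D3(BJ)/ma-def2-SVP (with p functions on hydrogen), the saddle point's and those of the minima on both sides, the barrier in electronic energy above the separated molecules in a conductor-like polarizable continuum model of acetonitrile comes to 28.1 kcal/mol at B3LYP-D3(BJ)/ma-def2-SVP (with p functions on hydrogen), 31.0 kcal/mol at B3LYP-D3(BJ)/def2-TZVP, 39.8 kcal/mol at M06-2X/def2-TZVP, 38.0 kcal/mol at ωB97X-D/def2-TZVP and 37.7 kcal/mol at ωB97M-V/def2-TZVP.

Where does the step lead? The path shows a 12.9 kcal/mol reaction energy in electronic energy between the minima at the two ends of the path at B3LYP-D3(BJ)/ma-def2-SVP (with p functions on hydrogen) in a conductor-like polarizable continuum model of acetonitrile. The step ends on a 19.2 kcal/mol reaction energy in electronic energy between the minima at the two ends of the path at ωB97M-V/def2-TZVP//B3LYP-D3(BJ)/ma-def2-SVP (with p functions on hydrogen) in a conductor-like polarizable continuum model of acetonitrile.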